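`FC(F)(F)[C:3]([CH:1]=[CH2:4])=[O:2].C1C[CH:5]=[CH:6]O1`

I start with the ring of atoms in which the bonds change. I walk round it: C4, C1, C3, O2, C5, C6, and back to C4. Six atoms. At the saddle point these reacting atoms close a ring of six, and the arrangement is exo.

Now the two molecules. One is `FC(F)(F)[C:3]([CH:1]=[CH2:4])=[O:2]`. It carries a vinyl group, C1 and C4, on the carbonyl carbon C3, and C3 also bears the trifluoromethyl group. The carbonyl oxygen is O2. The other is `C1C[CH:5]=[CH:6]O1`, a five-membered ring with one oxygen. C6 sits next to that oxygen. C5 is its partner in the double bond.

I pair the ends. C4-C6 forms. O2-C5 forms. Two new bonds, and nothing breaks outright. The remaining four bonds change their order. C4-C1 drops to a single bond. C3-O2 drops to a single bond. C6-C5 drops to a single bond. C1-C3 rises to a double bond. I write the result down: `FC(F)(F)[C:3]1=[CH:1][CH2:4][C@H:6]2OCC[C@H:5]2[O:2]1`. Two fused rings, with C5 and C6 shared between them, and both are stereocentres.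

That settles the bookkeeping. What is still open? How high is the saddle point above the two free molecules? How does the product side compare with the starting side in energy? And by how much does each number depend on the level that is asked?

I need a convention before any energy. For everything below, the level is B3LYP-D3(BJ)/def2-SVP in the gas phase and the energies are given in electronic energy, unless something else is named; a barrier is counted from the separated molecules. The saddle point and the minima on both sides were optimised there; every other level is a single point on those structures.

I begin at the geometry's own level. The calculation finds a 13.0 kcal/mol barrier in electronic energy above the separated molecules at B3LYP-D3(BJ)/def2-SVP in the gas phase. For the whole step it has a reaction energy in electronic energy between the separate, relaxed molecules of the two sides at B3LYP-D3(BJ)/def2-SVP in the gas phase that comes to -32.6 kcal/mol.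

Next I take the level whose name is closest. There I get a 20.0 kcal/mol barrier in electronic energy above the separated molecules at B3LYP/6-31G(d)//B3LYP-D3(BJ)/def2-SVP in the gas phase. As for the shift, going from B3LYP-D3(BJ)/def2-SVP to B3LYP/6-31G(d)//B3LYP-D3(BJ)/def2-SVP, in electronic energy in the gas phase, raises the barrier, counted from the separated molecules, by 7.0 kcal/mol. The step itself comes with a reaction energy in electronic energy between the separate, relaxed molecules of the two sides at B3LYP/6-31G(d)//B3LYP-D3(BJ)/def2-SVP in the gas phase that comes to -25.1 kcal/mol.

I move on to the two levels with the triple-zeta basis set. One of them yields a 14.6 kcal/mol barrier in electronic energy above the separated molecules at PBE0-D3(BJ)/def2-TZVP//B3LYP-D3(BJ)/def2-SVP in the gas phase. Here going from B3LYP-D3(BJ)/def2-SVP to PBE0-D3(BJ)/def2-TZVP//B3LYP-D3(BJ)/def2-SVP, in electronic energy in the gas phase, raises the barrier, counted from the separated molecules, by 1.6 kcal/mol. Beside it stands a reaction energy in electronic energy between the separate, relaxed molecules of the two sides at PBE0-D3(BJ)/def2-TZVP//B3LYP-D3(BJ)/def2-SVP in the gas phase that comes to -35.5 kcal/mol.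

One level remains. Its answer is a 20.6 kcal/mol barrier in electronic energy above the separated molecules at ωB97M-V/def2-TZVP//B3LYP-D3(BJ)/def2-SVP in the gas phase. For the two sides of the step it returns a reaction energy in electronic energy between the separate, relaxed molecules of the two sides at ωB97M-V/def2-TZVP//B3LYP-D3(BJ)/def2-SVP in the gas phase that comes to -31.9 kcal/mol. Against my starting point, going from B3LYP-D3(BJ)/def2-SVP to ωB97M-V/def2-TZVP//B3LYP-D3(BJ)/def2-SVP, in electronic energy in the gas phase, raises the barrier, counted from the separated molecules, by 7.6 kcal/mol.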